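Which bonds have to be made and broken in `[CH3:1][CH3:7].O[C:5]1=[C:6]=[CH:3]1>>[CH2:1]=[CH2:7].O[CH:5]1[CH:6]=[CH:3]1`? H7-C5 and H1-C6 have to form, and C7-H7 and C1-H1 have to break. A class here gathers steps in which the same bonds change; in this step two carbon-hydrogen bonds form, two carbon-hydrogen bonds break, a carbon-carbon single bond becomes a double bond and a carbon-carbon double bond becomes a single bond; its fellow members are steps that start from two molecules, from a public data set, recomputed here. For the class it counts which bonds change and which of them share an atom, nothing else in the molecules; no member has more than 10 non-hydrogen atoms. What are the two molecules? The one on the left is ethane: C1 and C7 are joined by a single bond, and each carbon is a methyl group with three hydrogens. H1 is one of the three on C1, and H7 is one of the three on C7. The other molecule is a three-membered ring of carbon atoms, C3, C5 and C6, drawn with two double bonds that meet at C6. What sits on each ring atom? C5 bears a hydroxyl group and no hydrogen, C3 bears one hydrogen, and C6 bears neither a hydrogen nor a group. Where do the two hydrogens come from, and where do they end? They come from adjacent carbons of the ethane and end on adjacent carbons of the ring. What do you get? C7-C1 rises to a double bond, which makes ethene one of the products. The other product is a three-membered ring in which C5 bears the hydroxyl group and the former H7, C6 bears the former H1, and C3-C6 is the one double bond. B3LYP-D3(BJ)/def2-SVP for energies, geometries and harmonic frequencies alike, ideal gases at 298.15 K and 1 atm each; in this class two molecules meet at the saddle point, and barriers count from the separated molecules. A Gibbs free energy of activation adds to the electronic barrier the changes in zero-point energy, thermal enthalpy and, times minus the temperature, entropy. This step's barrier is 45.2 kcal/mol in electronic energy and 52.5 kcal/mol in free energy: a correction of +7.3 kcal/mol. The entropy term alone comes to +11.4 kcal/mol: at the saddle point two molecules move as one unit, and free motion has turned into vibration. Over 74 counted steps of the class: a median correction of +8.1 kcal/mol, +7.2 kcal/mol to +9.0 kcal/mol for four in five; this step's correction lies inside that range. For a further step of the class: its electronic barrier plus 8.1 kcal/mol, margin 0.9 kcal/mol: enough in at least four of five counted steps. This step's own sum, 53.3 kcal/mol, misses the computed 52.5 kcal/mol by 0.8 kcal/mol: inside the margin. For steps of this kind the more reliable ωB97M-V/def2-TZVP puts the electronic barrier about 10 kcal/mol higher than B3LYP-D3(BJ)/def2-SVP does, which would make it about 55 kcal/mol for this step.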